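The two bonds to be made can be read from `C=C[C:4]#[N+:8][O-:1].N#CC[N:9]=[CH2:6]>>C=C[C:4]1=[N:8][O:1][CH2:6][N:9]1CC#N`: C4-N9 and O1-C6 form, C4-N8 drops to a double bond and N9-C6 drops to a single bond. As drawn, from left to right, this step is a 1,3-dipolar cycloaddition of a nitrile oxide to an imine. The nitrile oxide, `C=C[C:4]#[N+:8][O-:1]`, is a short chain that runs from a vinyl group through C4 to N8 and on to O1. C4 is the carbon of the triple bond to N8, and the vinyl group is its one substituent. N8 carries a formal positive charge and O1 a formal negative charge, and O1 has N8 as its only neighbour. The imine, `[CH2:6]=[N:9]CC#N`, has its double bond between a methylene end, C6, and N9. N9 bears a cyanomethyl group, a methylene carbon with a cyano group on it. The triple bond of that cyano group and the carbon-carbon double bond of the vinyl group appear unchanged in the product. The pairing as drawn puts the carbon of the nitrile oxide on the imine nitrogen and the oxygen of the nitrile oxide on the imine carbon. The product, `C=C[C:4]1=[N:8][O:1][CH2:6][N:9]1CC#N`, has a new ring of five atoms: C4, N8, O1, C6 and N9. C4 now bears the vinyl group and N9 beside its double bond to N8. C6 is a ring methylene between O1 and N9, and N9 has three single bonds, one of them to the cyanomethyl group. The formal charges on N8 and O1 are gone. Counted from the separated molecules: electronic energies, gas phase, geometries from B3LYP-D3(BJ)/def2-SVP throughout. At B3LYP/def2-SVP this step's barrier is 13.6 kcal/mol, at B3LYP-D3(BJ)/def2-SVP 6.7 kcal/mol: a move by -6.9 kcal/mol. Its class, 57 steps computed alike, has a median of -7.9 kcal/mol for that change, with eight of ten from -9.2 kcal/mol to -5.7 kcal/mol: this step lies inside that span. What to allow for on a next step of this class computed alike: 2.2 kcal/mol around the barrier at B3LYP/def2-SVP with the class's median added, as in eight of ten or more of these steps. On this step itself 13.6 kcal/mol with the median added gives 5.7 kcal/mol, 1.0 kcal/mol from the 6.7 kcal/mol at B3LYP-D3(BJ)/def2-SVP: within that allowance; with nothing added the two barriers lie 6.9 kcal/mol apart; this step is itself among the 57 steps counted.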